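The bonds to be made and broken are named by the atom labels in this drawing: `C/[C:9](C1CC1)=[S+:8]\[O-:1].COC(=O)[CH:5]=[CH2:2]>>COC(=O)[C@@H:5]1[O:1][S:8][C@@:9](C)(C2CC2)[CH2:2]1`. As drawn, from left to right, this step is a 1,3-dipolar cycloaddition of a sulfine (a thiocarbonyl oxide) to an alkene. This sulfine has two forms, and this step starts from the one with the larger group on carbon across from the oxygen; its barrier and reaction energy count from that form alone. Two bonds have to be made: C9-C2 forms, and O1-C5 forms. C9-S8 drops to a single bond, and C2-C5 drops to a single bond. In the sulfine, C9 carries a methyl group and a cyclopropyl group and is double-bonded to S8. S8 bears the formal positive charge, and O1, singly bonded to S8, bears the formal negative charge. The alkene partner is methyl acrylate. Its C5 carries one hydrogen and the methyl ester group, and C2 is the methylene end. The drawn product has a saturated ring of five atoms, running through O1, S8, C9, C2 and C5, and it bears no formal charge. In that product, C9 holds the methyl and cyclopropyl groups, C5 holds the ester group and its hydrogen, and C2 is a methylene carbon. C5 and C9 are stereocentres, each drawn with a defined configuration. One level serves throughout, B3LYP-D3(BJ)/def2-SVP, and the energies are electronic; each barrier stands above the separated molecules; a solvent model enters by single points alone, on the geometries optimised in the gas phase. This step's numbers are for its exo transition state. This step's barrier stands at 9.6 kcal/mol in the gas phase and at 12.0 kcal/mol in a conductor-like polarizable continuum model of acetonitrile, and the shift is +2.4 kcal/mol. In the class as counted, 492 steps, a median shift of +2.5 kcal/mol is found, and a span of +1.2 kcal/mol to +3.6 kcal/mol for eight of ten; this step belongs to those counted and lies within that span. With a further step of the class in view, the barrier in the gas phase plus 2.5 kcal/mol serves as the estimate of the one in the conductor-like model of acetonitrile; that estimate has a margin of 1.3 kcal/mol, the farthest that the span runs from its median; the margin is as wide as the shift scatters in the class and says nothing of a model's accuracy; at 1.3 kcal/mol the margin is over half of the median's 2.5 kcal/mol: the rule says which way the barrier shifts rather than how far. This step's barrier by the rule is 9.6 kcal/mol plus 2.5 kcal/mol, which is 12.1 kcal/mol; the calculation in the conductor-like model of acetonitrile gives 12.0 kcal/mol, so that 0.1 kcal/mol lies between the two, inside the margin; with nothing added the gap would be 2.4 kcal/mol. A basis as small as def2-SVP describes oxidised sulfur poorly. B3LYP-D3(BJ)/def2-SVP puts this step's gas-phase barrier too low: on the same geometries ωB97M-V/def2-TZVP gives 21.3 kcal/mol.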